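The trimethylsilyl member: `C[Si](C)(C)[C:8]1=[CH:7][CH:6]=[CH:9][C:1](C)(C)[S:3]1>>C[Si](C)(C)[C:8](/[CH:7]=[CH:6]\[CH:9]=[C:1](C)C)=[S:3]`. The ethoxy member: `CCO[C:8]1=[CH:7][CH:6]=[CH:9][C:1](C)(C)[S:3]1>>CCO[C:8](/[CH:7]=[CH:6]\[CH:9]=[C:1](C)C)=[S:3]`.

As drawn, from left to right, either reaction is a six-electron ring opening of a 2H-thiopyran, in which the bond from sulfur to the saturated ring carbon breaks, to an open-chain thiocarbonyl compound with a cis middle double bond.

Same in both: a six-membered ring of S3, C1, C9, C6, C7 and C8, with S3 bonded to C1 and to C8. C1 is the saturated ring carbon and carries two methyl groups; C9, C6 and C7 each carry one hydrogen. The ring double bonds are C7-C8 and C6-C9. The bond changes are shared too. S3-C1 breaks, and no new bond joins two atoms that were apart. S3-C8 rises to a double bond, C1-C9 rises to a double bond and C6-C7 rises to a double bond, while C7-C8 drops to a single bond and C9-C6 drops to a single bond. Note for later: the one group that is changed stands on C8, directly on a reacting atom, next to S3. In the trimethylsilyl member, C8 is bonded to the silicon of the trimethylsilyl group; in the ethoxy member, C8 is bonded to the oxygen of the ethoxy group. Each product is an open chain running from S3 through C8, C7, C6 and C9 to C1, with the changed group on the thiocarbonyl carbon C8 and the two methyl groups on C1.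

No structure is optimised anew for the other kind of energy: geometries and harmonic frequencies are those of B3LYP-D3(BJ)/def2-SVP; the barriers are given at B3LYP-D3(BJ)/def2-SVP, in the gas phase, all of them; either member's barrier starts from the reactant at its lowest located minimum; two barriers that lie 1.0 kcal/mol or less apart count as too close to call; a free energy here means 298.15 K and an ideal gas at 1 atm for every molecule.

In electronic energy the barrier is 23.9 kcal/mol for the trimethylsilyl member and 16.4 kcal/mol for the ethoxy member: the ethoxy member has the lower barrier, by 7.5 kcal/mol.

For the trimethylsilyl member the barrier in free energy is 22.5 kcal/mol, for the ethoxy member it is 15.3 kcal/mol: the ethoxy member has the lower barrier, by 7.2 kcal/mol.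

Between electronic energy and free energy the two barriers move by -1.4 kcal/mol (the trimethylsilyl member) and -1.1 kcal/mol (the ethoxy member); the gap between the two, counted as the ethoxy member's barrier less the trimethylsilyl member's, changes from -7.5 kcal/mol to -7.2 kcal/mol, by 0.3 kcal/mol.

Taking the counted pairs of the class together, 263 pairs of 242 reactions, the sizes of the moves have these medians: 1.6 kcal/mol for a barrier, 0.2 kcal/mol for a gap; for eight of ten gaps the move is 0.7 kcal/mol or less; the order that is called in electronic energy, in 160 pairs, stands in free energy in 150, is turned round in none and is too close to call in 10; the count takes in this pair too.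

As for a further pair of this class, take the gap in electronic energy as the estimate of the gap in free energy, usually to within 0.7 kcal/mol; a single barrier is another matter: its median move, 1.6 kcal/mol, is at least twice the gap's, 0.2 kcal/mol; how true the harmonic treatment is lies outside these numbers.

This pair's own move of the gap, 0.3 kcal/mol, lies within the 0.7 kcal/mol that covers eight cases of ten; and the order stands: the lower barrier is the ethoxy member's in electronic energy and in free energy.

How often such an estimate holds was counted on some computed cases of the class; for further cases it may hold less often.

The electronic barriers are better taken from ωB97M-V/def2-TZVP, which on the same geometries gives 32.2 kcal/mol for the trimethylsilyl member and 25.4 kcal/mol for the ethoxy member.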